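`C1C[C@@H:5]([O:7][CH:6]=[O:9])[CH2:3]C1>>[OH:9][CH:6]=[O:7].C1C[CH:5]=[CH:3]C1`

`C[CH2:3][CH2:5][O:7][CH:6]=[O:9]>>C[CH:3]=[CH2:5].[O:7]=[CH:6][OH:9]`

Read from left to right, both reactions drawn here are of one class: each is an ester pyrolysis (syn elimination of an acid from a carboxylic or carbonic ester).

Same in both: a formate ester, where O7 joins the formyl carbon C6 to the alkyl carbon C5, and C6 is double-bonded to O9. Next to C5 stands C3, which carries H3. The bond changes are also shared: H3-O9 forms, H3-C3 breaks and C5-O7 breaks, while C3-C5 rises to a double bond, O7-C6 rises to a double bond and C6-O9 drops to a single bond. The reacting atoms form a ring of six atoms at the transition state. The one changed group is the one on O7: cyclopentyl in the cyclopentyl member, propyl in the propyl member. It sits directly on O7, and C5 and C3 belong to it. In the cyclopentyl member, three methylene groups link C3 back to C5, closing a five-membered carbon ring. In the propyl member, C5 is a methylene carbon and C3 is a methylene carbon bearing a methyl group. Formic acid comes off in both, leaving cyclopentene from the cyclopentyl member and propene from the propyl member.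

A gap is called only where it is larger than 1.0 kcal/mol; the numbers compared are electronic energies in the gas phase; no structure is optimised anew for either level: the geometries are those of B3LYP-D3(BJ)/def2-SVP; the two barriers have the same kind of zero: the reactant at its lowest located minimum.

At B3LYP-D3(BJ)/def2-SVP, the cyclopentyl member has a barrier of 42.4 kcal/mol and the propyl member one of 49.8 kcal/mol; the cyclopentyl member's is the lower by 7.4 kcal/mol.

At B3LYP-D3(BJ)/def2-TZVP the barrier is 41.6 kcal/mol for the cyclopentyl member and 48.8 kcal/mol for the propyl member; between the two lies a gap of 7.2 kcal/mol, the cyclopentyl member being the lower.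

Set against B3LYP-D3(BJ)/def2-SVP, B3LYP-D3(BJ)/def2-TZVP moves the cyclopentyl member's barrier by -0.8 kcal/mol and the propyl member's by -1.0 kcal/mol: the gap (the propyl member's barrier less the cyclopentyl member's) goes from +7.4 kcal/mol to +7.2 kcal/mol and so moves by 0.2 kcal/mol.

For the 157 pairs counted in this class, which 169 reactions make up, the same change of level moves a barrier by 1.2 kcal/mol in the median and a pair's gap by 0.5 kcal/mol, sizes without sign; eight of ten gaps move by 1.2 kcal/mol or less; among the 105 pairs with a called gap at B3LYP-D3(BJ)/def2-SVP the order is the same at B3LYP-D3(BJ)/def2-TZVP for 94, the other way round for none and too close to call for 11; this pair is among those counted.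

When a further pair of the class is taken up, what the gap is at B3LYP-D3(BJ)/def2-SVP serves as the estimate at B3LYP-D3(BJ)/def2-TZVP, and eight of ten stay within 1.2 kcal/mol of that; against a gap's 0.5 kcal/mol, a barrier's own median move is 1.2 kcal/mol: twice as much or more; the 1.2 kcal/mol comes from the spread of the gaps' moves and says nothing of the error of either level.

The gap of this pair moves by 0.2 kcal/mol, which lies within the 1.2 kcal/mol that covers eight cases of ten; the pair's order holds: the cyclopentyl member has the lower barrier at B3LYP-D3(BJ)/def2-SVP and at B3LYP-D3(BJ)/def2-TZVP.

How often such an estimate holds was counted on some computed cases of the class; for further cases it may hold less often.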